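Let us start with the bonds, and you can check each one against the labelled reaction `CN(C)c1c[c:7]([O:8][CH2:2][CH:1]=[CH2:4])[cH:5][cH:6][cH:9]1>>CN(C)C1=C[C:7](=[O:8])[C@H:5]([CH2:4][CH:1]=[CH2:2])[CH:6]=[CH:9]1`. C5-C4 forms between a ring carbon and the terminal carbon of the allyl group. O8-C2 breaks, and with it the ether link of `[CH2:4]=[CH:1][CH2:2][O:8][c:7]1[cH:5][cH:6][cH:9]c(N(C)C)c1` is lost. In the allyl chain C2-C1 rises to a double bond and C1-C4 drops to a single bond, so the chain ends up attached by its other end. C7-O8 rises to a double bond, which gives the ketone of `C=CC[C@@H]1C=CC(N(C)C)=CC1=O`.

What does the saddle point look like? Six of the labelled atoms, C5, C4, C1, C2, O8 and C7, form a ring there, and its shape is a chair. One further changing bond, C6-C9, lies outside that ring.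

Where do the geometries come from? The saddle point and the minima on both sides were optimised at B3LYP-D3(BJ)/def2-SVP; every other level you will meet is a single point on those structures. Before any energy, note the convention: energies are given in electronic energy at B3LYP-D3(BJ)/def2-SVP in the gas phase, unless something else is named, and a barrier is counted from the reactant at its lowest located minimum.

How high is the climb at the geometry's own level? For this rearrangement the calculation finds a barrier in electronic energy above the reactant at its lowest located minimum at B3LYP-D3(BJ)/def2-SVP in the gas phase that comes to 33.0 kcal/mol. And where does the product lie? It comes with a reaction energy in electronic energy between the separate, relaxed molecules of the two sides at B3LYP-D3(BJ)/def2-SVP in the gas phase that comes to 4.6 kcal/mol.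

Now keep the name of the first level and change only the basis set. What do you get? You get a barrier in electronic energy above the reactant at its lowest located minimum at B3LYP-D3(BJ)/def2-TZVP//B3LYP-D3(BJ)/def2-SVP in the gas phase that comes to 30.8 kcal/mol. As for the shift, set against B3LYP-D3(BJ)/def2-SVP, B3LYP-D3(BJ)/def2-TZVP//B3LYP-D3(BJ)/def2-SVP lowers the barrier, counted from the reactant at its lowest located minimum, by 2.2 kcal/mol, both in electronic energy in the gas phase. The product side has a reaction energy in electronic energy between the separate, relaxed molecules of the two sides at B3LYP-D3(BJ)/def2-TZVP//B3LYP-D3(BJ)/def2-SVP in the gas phase that comes to 3.0 kcal/mol.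

Next comes another name with that same second basis set. Here the single points yield a barrier in electronic energy above the reactant at its lowest located minimum at PBE0-D3(BJ)/def2-TZVP//B3LYP-D3(BJ)/def2-SVP in the gas phase that comes to 33.9 kcal/mol. Set against B3LYP-D3(BJ)/def2-SVP, PBE0-D3(BJ)/def2-TZVP//B3LYP-D3(BJ)/def2-SVP moves the barrier, counted from the reactant at its lowest located minimum, by 0.9 kcal/mol, which counts as about the same, both in electronic energy in the gas phase. For the product you read a reaction energy in electronic energy between the separate, relaxed molecules of the two sides at PBE0-D3(BJ)/def2-TZVP//B3LYP-D3(BJ)/def2-SVP in the gas phase that comes to 3.0 kcal/mol.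

One level remains, back in the basis set of the geometry. What does it make of the same chair? It returns a barrier in electronic energy above the reactant at its lowest located minimum at ωB97X-D/def2-SVP//B3LYP-D3(BJ)/def2-SVP in the gas phase that comes to 40.8 kcal/mol, and for the product a reaction energy in electronic energy between the separate, relaxed molecules of the two sides at ωB97X-D/def2-SVP//B3LYP-D3(BJ)/def2-SVP in the gas phase that comes to 3.7 kcal/mol. Set against B3LYP-D3(BJ)/def2-SVP, ωB97X-D/def2-SVP//B3LYP-D3(BJ)/def2-SVP raises the barrier, counted from the reactant at its lowest located minimum, by 7.8 kcal/mol, both in electronic energy in the gas phase.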